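Three bonds are at stake in `C[B:4](C)[O:6][C:2](c1ccccc1F)=[CH2:3].[CH2:7]=[O:5]>>C[B:4](C)[O:5][CH2:7][CH2:3][C:2](c1ccccc1F)=[O:6]`: C3-C7 and B4-O5 have to be made, and O6-B4 has to be broken.

The step drawn here, read from left to right, is an aldol addition of a boron enolate to an aldehyde over a ring of six in which boron passes from the enolate's oxygen to the aldehyde's.

What are the two molecules on the left? One is the boron enolate, with a double bond between C2 and C3, where C3 is a methylene end, and with O6 linking C2 to B4. The other is formaldehyde, the aldehyde partner, with its double bond between C7 and O5.

What stands on the right? A single molecule, a ketone with C2 as its carbonyl carbon and O6 as its carbonyl oxygen. A chain of carbons runs from C2 through C3 to C7, and this chain ends at O5, which bears the boron.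

Where do the new bonds lie? C3-C7 is a new carbon-carbon bond, joining the methylene end of the enolate to the aldehyde carbon. B4-O5 is a new boron-oxygen bond at the aldehyde's oxygen, and O6-B4 is lost at the enolate's oxygen.

What becomes of the double bonds as drawn? C3-C2 drops to a single bond, O5-C7 drops to a single bond, and C2-O6 rises to a double bond.

Which atoms make up the ring of six? In sequence they are C2, C3, C7, O5, B4 and O6.

What sits at the reacting atoms? Two methyl groups stand on B4. C2 bears a phenyl ring with a fluorine on the ring carbon next to the one bonded to C2. Beyond the bonds named, C3 and C7 carry hydrogens alone.

The class is one in which two molecules become one; both reaction energies are differences between the separate, relaxed molecules of the two sides, product side less reactant side; the level is B3LYP-D3(BJ)/def2-SVP in the gas phase, for geometries and harmonic frequencies too. The correction of this step is +4.7 kcal/mol: its reaction energy is -37.0 kcal/mol in electronic energy and -32.3 kcal/mol with zero-point energy. The correction is a change in zero-point energy, the energy that every vibration keeps even at absolute zero: two molecules end as one, so free motion has turned into further vibrations, and the product side holds more zero-point energy. Over 22,029 computed steps of every class in which two molecules become one (up to 28 non-hydrogen atoms), around a median of +4.5 kcal/mol, four in five of the corrections lie from +3.4 kcal/mol to +5.6 kcal/mol; for a similar step of a class not counted here: add 4.5 kcal/mol to its electronic reaction energy; margin 1.1 kcal/mol. That count is mostly of cycloadditions, though, and a whole class of any kind can lie outside its margin. +4.2 kcal/mol is the median correction of 54 counted steps of this one class; four in five of them lie from +3.5 kcal/mol to +4.8 kcal/mol; this step lies inside that range. With the class known, add 4.2 kcal/mol to a further step's electronic reaction energy to get the one with zero-point energy, with a margin of 0.7 kcal/mol, that range's farthest reach from its median; neither margin says how accurate a reaction energy is at this level: each measures the spread of the correction. On this step, by the count of molecules alone, -37.0 kcal/mol plus 4.5 kcal/mol gives -32.5 kcal/mol, 0.2 kcal/mol from the computed -32.3 kcal/mol: inside the count's margin of 1.1 kcal/mol. The class's rule, worked likewise: -37.0 kcal/mol plus 4.2 kcal/mol gives -32.8 kcal/mol, 0.5 kcal/mol from the computed -32.3 kcal/mol, inside the class's margin of 0.7 kcal/mol; the nearer estimate is the coarser one.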